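How far along its path does the saddle point of this step lie, and does this step go with the others of its class?

Let us take it slowly and begin at the reactant end of the path, before any bond has started to change. The molecule there is `COC(=O)CC(C)(C)[c:7]1[n:2][s:5][c:9](=O)[o:4]1`. Its ring has five atoms, and no formal charge is drawn on any of them. Walk round the ring atom by atom: C7 is bonded to N2, N2 to S5, S5 to C9, C9 to O4, and O4 closes the circuit at C7. C9 also carries a doubly bonded oxygen outside the ring, which makes it a carbonyl carbon standing between a sulfur and an oxygen. C7 is the one ring atom with a carbon group on it. That group begins with a carbon bearing two methyl groups and a methylene group, and the methylene group leads on to a methyl ester. N2 and S5 carry nothing beyond their neighbours in the ring.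

With those atoms in mind, here is the whole step as drawn: `COC(=O)CC(C)(C)[c:7]1[n:2][s:5][c:9](=O)[o:4]1>>COC(=O)CC(C)(C)[C:7]#[N+:2][S-:5].O=[C:9]=[O:4]`. The step drawn here, read from left to right, is a loss of carbon dioxide from a 1,3,4-oxathiazol-2-one to a nitrile sulfide.

Now read the drawing from left to right. Two bonds break, C7-O4 and S5-C9. Both are ring bonds, and they share no atom. Cutting the two divides the ring into two parts, one holding C7, N2 and S5, the other holding C9 and O4. One molecule goes in and two come out, and no new connection appears between atoms that were apart.

Take the smaller part. O4 stays on C9, and C9-O4 rises to a double bond. Beside the oxygen that C9 already carried, this gives `O=C=O`.

Then take the larger part, `COC(=O)CC(C)(C)[C:7]#[N+:2][S-:5]`. There C7-N2 is drawn as a triple bond, N2 bears a positive formal charge, and S5 stands at the end of the chain with a negative formal charge, bonded to N2 alone. The group on C7 is drawn alike on both sides, with its two methyl groups, its methylene group and its methyl ester untouched.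

Energies are electronic, at B3LYP-D3(BJ)/def2-SVP in the gas phase, counted from the minimum at the reactant end of the path; how far a bond has come means the share made of its change in Wiberg bond order between the path's two ends. 32.9 kcal/mol up to the saddle point, +8.1 kcal/mol from end to end of the path. The saddle point in numbers: C7-O4 2.05 Å (bond order 0.26) and S5-C9 2.20 Å (bond order 0.52). 63%: so far, on the mean, the two breaking bonds have come at the saddle point; over 237 steps of the class, computed alike, the median is 62%, and the middle eight tenths run from 61% to 63%: this step lies at the upper edge of that span, within a point of its end. These steps split at their median reaction energy, +8.3 kcal/mol: the less uphill half has its saddle points at a median of 62%, the other half at 62%: within a point of each other: in this class the two halves do not part; this step is of the less uphill half. Three classes computed alike, in the order of their median reaction energies, each with that median and with the median of how far the bonds have come at its saddle points: an addition of a singlet carbene to an alkene (cyclopropanation), 40 steps: -47.4 kcal/mol, 34%; a [3,3]-sigmatropic rearrangement of an allylic cyanate or thiocyanate to an isocyanate or isothiocyanate, 168 steps: -29.7 kcal/mol, 38%; this step's class, 237 steps: +8.3 kcal/mol, 62%. In 100 of every 100 steps of this step's class the bond that stands in C7-O4's place is further along at the saddle point than the one in S5-C9's, in 0 the other way round; in 0 the two are level or no call can be made; in this step C7-O4 is the further along. Within one point of the median of this step's class: there lie eight of ten or more of its steps, and so much a next step of the class has to allow for.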